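As drawn, in `CC(=O)OC[C:1]1=[CH:6][CH2:8][C:4]1=O>>CC(=O)OC[C:1]([CH:6]=[CH2:8])=[C:4]=O`, C1 carries an acetoxymethyl group, with its methylene bonded directly to the ring, and C4 is a ketone carbon bonded to C1. The step drawn here, read from left to right, is an electrocyclic ring opening of a cyclobutenone to a vinylketene. The reactant `CC(=O)OC[C:1]1=[CH:6][CH2:8][C:4]1=O` is a four-membered carbon ring of C1, C6, C8 and C4, with the ring's double bond between C1 and C6. C6 bears one hydrogen. C8 is a methylene between C6 and C4. The ester oxygen stands one carbon away from C1, and the ester carbonyl lies beyond that oxygen. C4-C8 breaks. C1-C6 drops to a single bond, C6-C8 rises to a double bond, and C4-C1 rises to a double bond. In the product `[CH2:8]=[CH:6][C:1](=[C:4]=O)COC(C)=O`, C4 has double bonds to C1 and to its oxygen. C6 and C8 make up a vinyl group on C1, with a methylene end at C8, and C1 is bonded to three carbons. Every structure stays as optimised in the gas phase; a solvent model changes the energy alone; all barriers rest on electronic energies from B3LYP-D3(BJ)/def2-SVP; the zero of every barrier is the reactant at its lowest located minimum. This step's barrier is 26.1 kcal/mol in the gas phase and 26.5 kcal/mol in a conductor-like polarizable continuum model of toluene, a shift of +0.4 kcal/mol with the change of medium. Among the steps counted for the class, 919 in all, a median shift of +0.8 kcal/mol is found, and a span of +0.3 kcal/mol to +1.1 kcal/mol for eight of ten; this step belongs to those counted and lies within that span. As for a further step of this class, add 0.8 kcal/mol to the value in the gas phase, and the result estimates that step's barrier in the conductor-like model of toluene; that estimate has a margin of 0.5 kcal/mol, the farthest that the span runs from its median; that margin is on the change of medium alone; at 0.5 kcal/mol the margin is over half of the median's 0.8 kcal/mol: the rule says which way the barrier shifts rather than how far. For the step at hand, 26.1 kcal/mol plus 0.8 kcal/mol gives 26.9 kcal/mol, beside 26.5 kcal/mol computed in the conductor-like model of toluene; the gap, 0.4 kcal/mol, lies inside the margin; the barrier in the gas phase, left as it is, lies just as far from the value computed in the conductor-like model of toluene, 0.4 kcal/mol.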